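`FC(F)(F)[C:9]#[CH:6].C[S:8][OH:3]`

The bonds to settle are C6-H3, C9-S8 and O3-H3, and this drawing holds them: `FC(F)(F)[C:9]#[CH:6].C[S:8][OH:3]>>C[S@@:8]([C:9](C(F)(F)F)=[CH2:6])=[O:3]`. The step drawn here, read from left to right, is a syn addition of a sulfenic acid to an alkyne over five centres, giving the vinyl sulfoxide. What do you have on the left? One molecule, `[CH:6]#[C:9]C(F)(F)F`, is a terminal alkyne: C9 carries the trifluoromethyl group and C6 carries one hydrogen. The other, `C[S:8][OH:3]`, is the sulfenic acid: S8 carries a methyl group and O3, and O3 carries H3. And on the right? There is one molecule, `[CH2:6]=[C:9]([S@:8](C)=[O:3])C(F)(F)F`, the vinyl sulfoxide. Which bonds are new there? Two: C6-H3 and C9-S8. Which one is gone? O3-H3, and H3 passes from O3 to C6. C6-C9 is drawn triple on the left and double on the right, and the sulfur-oxygen bond is drawn single on the left and double on the right. On the product side C6 is a methylene end with two hydrogens, and S8 has three neighbours: the methyl carbon, C9 and O3. All energies are electronic energies in the gas phase; only the level of the energy changes: the geometries are those of B3LYP-D3(BJ)/def2-SVP; reaction energies are differences between the separate, relaxed molecules of the two sides. From B3LYP-D3(BJ)/def2-SVP to B3LYP-D3(BJ)/def2-TZVP this step's reaction energy goes from -32.0 kcal/mol to -37.4 kcal/mol; that is a shift of -5.4 kcal/mol. Within the class, over 289 counted steps, the median shift is -5.9 kcal/mol, with eight of ten between -6.6 kcal/mol and -4.5 kcal/mol; this step is among those counted and lies inside that span. As to a further step of the class, its reaction energy at B3LYP-D3(BJ)/def2-SVP less 5.9 kcal/mol stands for the one at B3LYP-D3(BJ)/def2-TZVP; the margin is 1.4 kcal/mol, that span's farthest reach from its median; that margin is on the change of level alone. Worked on this step, -32.0 kcal/mol less 5.9 kcal/mol makes -37.9 kcal/mol; at B3LYP-D3(BJ)/def2-TZVP the calculation gives -37.4 kcal/mol, a gap of 0.5 kcal/mol, inside the margin.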